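`N1(CC[C@H:6](COc2ccc(cc2)-c2ccccc2)O)CCN(CC1)c1ccccc1.C1([N:4](C(=O)c2ccccc12)[O:8])=O`

A: The bonds at stake are C6-H6 and H6-O8, in this reaction: `N1(CC[C@H:6](COc2ccc(cc2)-c2ccccc2)O)CCN(CC1)c1ccccc1.C1([N:4](C(=O)c2ccccc12)[O:8])=O>>c1(ccc(cc1)OC[C:6](O)CCN1CCN(c2ccccc2)CC1)-c1ccccc1.c1cccc2c1C(=O)[N:4](C2=O)[OH:8]`. C6-H6 has to break and H6-O8 has to form.

B: What sits on C6?

A: A hydroxyl group, a two-carbon chain ending at a ring nitrogen, and a methylene group joined to an aryl ether oxygen. H6 is the one hydrogen on C6.

B: Does the hydroxyl group take part, as drawn?

A: Its oxygen stays bonded to C6 on both sides. In the product, C6 is the radical centre.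

B: And the other partner?

A: In the phthalimide oxyl, O8 is bonded only to N4, and N4 stands between two carbonyl groups. In the product, O8 carries the former H6. In kind, the step is a hydrogen atom transfer to the phthalimide N-oxyl radical.

B: Where does H6 stand between C6 and O8 at the transition state?

A: Computed lengths are 1.26 Å for H6-O8 and 1.31 Å for C6-H6 at the saddle.

B: What are these bonds on either side of it?

A: For comparison, the calculation returns C6-H6 of length 1.10 Å at the path's reactant end and H6-O8 measuring 0.98 Å at the path's product end.

B: N4-O8 is drawn as a single bond on both sides. Does its length change?

A: The three structures have N4-O8 of length 1.25 Å at the start of the path, N4-O8 measuring 1.32 Å in the transition structure and N4-O8 measuring 1.36 Å at the path's end.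

B: How large is the barrier, then?

A: Here the scale is gas-phase free energy (1 atm, 298 K, low modes treated after Grimme), from the two partners' complex. Structures and energies were computed with OrbMol v2, which is a neural network potential. The potential approximates ωB97M-V with def2-TZVPD. Every electronic energy carries a correction from a small network trained on similar steps at the potential's target DFT level. The step has a barrier of 17.3 kcal/mol. The barrier counts from a single conformer and arrangement of the partners, and a lower one may exist.

B: And where does the step finish?

A: It comes out with a reaction energy of 9.6 kcal/mol, between the two end minima, the products lying together as one complex. The correction enters the electronic energy only, and the thermal terms are the potential's own.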